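What changes between these molecules, and what sits at the atoms that react?

Look at the two carbons of the triple bond in `Fc1c(F)c(F)c([C:6]#[CH:4])c(F)c1F`: C6 carries a benzene ring with fluorine on each of its five remaining positions, including both positions next to the ring carbon bonded to C6, and C4 carries one hydrogen. The other molecule, `C[S:1][OH:2]`, has a methyl group on S1, and S1 is bonded to O2, which carries H2. The product is `C[S@:1]([C:6](c1c(F)c(F)c(F)c(F)c1F)=[CH2:4])=[O:2]`.

The step drawn here, read from left to right, is a syn addition of a sulfenic acid to an alkyne over five centres, giving the vinyl sulfoxide.

The five centres are S1, O2, H2, C4 and C6. On the product side there are two new bonds. C6-S1 joins the sulfur to the alkyne carbon that bears the ring, and C4-H2 joins the acid's hydrogen to the alkyne carbon that already carries a hydrogen. One bond is gone, O2-H2, and H2 passes from O2 to C4. C4-C6 is drawn triple in the alkyne and double in the product.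

C4 is now a methylene end with two hydrogens, its own and the former H2. C6 has three neighbours as drawn: the ring, S1 and C4. S1 has two neighbours in the acid and three in the product: the methyl group, O2 and C6. The sulfur-oxygen bond is drawn single in the acid and double in the sulfoxide, where O2 carries no hydrogen. The product is drawn with a defined configuration at S1.

One set of geometries, optimised at B3LYP-D3(BJ)/def2-SVP, serves both levels; by reaction energy is meant the difference between the separate, relaxed molecules of the two sides; electronic energies in the gas phase are used throughout. This step's reaction energy reads -18.0 kcal/mol at B3LYP/def2-SVP and -26.1 kcal/mol at B3LYP-D3(BJ)/def2-SVP: the reaction energy shifts by -8.1 kcal/mol. For this class (289 counted steps), the shift has a median of -7.2 kcal/mol, eight of ten from -9.7 kcal/mol to -5.6 kcal/mol; this step is among those counted and lies inside that span. With a further step of this class in hand, its reaction energy at B3LYP/def2-SVP less 7.2 kcal/mol stands for the one at B3LYP-D3(BJ)/def2-SVP, with a margin of 2.5 kcal/mol, as far as that span reaches from the median; such a margin covers the move from one level to the other and says nothing of the error left at the second. For this step the rule yields -18.0 kcal/mol less 7.2 kcal/mol, that is -25.2 kcal/mol; the value computed at B3LYP-D3(BJ)/def2-SVP is -26.1 kcal/mol; 0.9 kcal/mol apart, inside the margin.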